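`CC[C@@:1]1(C2OCCO2)[CH2:2][C:6](=O)[O:8]1`

Two bonds have to break, C2-C6 and C1-O8, and no bond forms between atoms that were apart; you can find both breaking bonds in the reaction as drawn: `CC[C@@:1]1(C2OCCO2)[CH2:2][C:6](=O)[O:8]1>>CC[C:1](C1OCCO1)=[CH2:2].O=[C:6]=[O:8]`. The step drawn here, read from left to right, is a loss of carbon dioxide from a beta-lactone ([2+2] cycloreversion to an alkene). What is the starting molecule? It is a four-membered ring of C1, C2, C6 and O8, with C6 as the carbonyl carbon of the lactone, carrying one oxygen outside the ring beside O8. What sits on C1? It has four different partners: O8, C2, an ethyl group and a five-membered ring with two oxygens, joined through the carbon that stands between those oxygens. C1 is a stereocentre as drawn. And on C2? That carbon carries two hydrogens. What comes out? You get two molecules. C2-C1 rises to a double bond in the alkene, where C1 is no stereocentre. O8-C6 rises to a double bond in carbon dioxide, where C6 stands between two oxygens, each doubly bonded to it. Each barrier stands above the reactant at its lowest located minimum; the level is B3LYP-D3(BJ)/def2-SVP throughout, and the kind of energy is electronic; the geometries are those optimised in the gas phase, and a solvent model enters by single-point energies on them. This step's barrier stands at 35.1 kcal/mol in the gas phase and at 32.8 kcal/mol in a conductor-like polarizable continuum model of acetonitrile: a change of -2.3 kcal/mol. Across the 172 steps counted in this class, the median shift of the barrier is -4.1 kcal/mol; eight of ten lie between -6.8 kcal/mol and -0.6 kcal/mol; this step, itself counted, lies within that span. With a further step of the class in view, take 4.1 kcal/mol off the value in the gas phase, and the result estimates that step's barrier in the conductor-like model of acetonitrile; the margin on that is 3.5 kcal/mol, the farthest that the span runs from its median; what the margin covers is the shift's spread among the counted steps, not a model's error; the margin of this class is larger than half of its median shift (3.5 kcal/mol against 4.1 kcal/mol): in eight of ten counted steps the barrier shifts the same way, by -6.8 kcal/mol at one end and -0.6 kcal/mol at the other. This step's barrier by the rule is 35.1 kcal/mol less 4.1 kcal/mol, which is 31.0 kcal/mol; computed in the conductor-like model of acetonitrile, the barrier is 32.8 kcal/mol; the gap, 1.8 kcal/mol, lies inside the margin; had nothing been taken off, 2.3 kcal/mol would lie between the two.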